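The bonds that form and break are those of this step: `[Pd+:4]<-1<-2(<-[P:6](C)(CC[P:5]1(C)C)C)([c:3]1cccc(S(Nc3cccc(n3)CC(O)=O)(=O)=O)c1C)<-[CH:1](C#N)=[CH2:2]2>>[Pd+:4]<-12(<-[c:3]3(cccc(S(=O)(Nc4cccc(n4)CC(=O)O)=O)c3C)[CH2:2][C@@H:1]2C#N)<-[P:5](CC[P:6]1(C)C)(C)C`. In the drawing C3-C2 forms while Pd4-C2 breaks and Pd4-C3 loosens. What happens here is the shift of an aryl carbon from cationic palladium to a bound alkene. Arrows mark atoms through which ligands lend electrons to the metal, and arrows from neighbouring carbons stand together for one side-on hold. Both energies and geometries were taken from a neural network potential named OrbMol v2. In the starting complex Pd4 bears bis(dimethylphosphino)ethane. Pd4 also carries the aryl ring through C3 and the alkene through C1 and C2, with a nitrile group on C1. The ring carbon next to C3 bears a methyl group, and the carbon after it bears a sulfonyl group, whose nitrogen links to a pyridine ring with an acetic acid arm. The complex is a singly charged cation, computed without a counterion. At the start the alkene already lies in the plane of the other ligands, and the cost of turning it from an upright form is not counted. At the start C3 stands across Pd4 from P6, at the end C1 from P5, and no rearranged form was examined. In the end structure, C2 is a methylene carbon bonded to C1 and C3, and C1 carries the nitrile group and Pd4. C3 stays on Pd4 at the end in a looser hold, drawn as an arrow.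

The forecaster saw the drawing, the kind of step, the method and a note on the starting form, and no number. The forecaster reasoned that no costly rotation stood in the way, which left the barrier as the migration of C3 onto C2 alone. An aryl group seemed apt to move, because its pi system could keep contact with the metal through the saddle point while C3 formed the new bond still held by Pd4. The strongly donating phosphorus opposite C3 was taken to weaken the metal-aryl bond, and the positive charge and the nitrile group were taken to make C2 receptive to the aryl group. Against this stood back-donation into the electron-poor alkene, which stabilised the start, and some crowding near C2 from the ortho methyl group, while the remote sulfonamide and acid arm seemed of little weight unless it folded toward the cation. For the end, the forecaster weighed a new carbon-carbon sigma bond and a metal-alkyl bond at C1 against a strained, weak contact with the arene. At the transition state it pictured C3-C2 already well advanced and Pd4-C3 only slightly stretched.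

The geometry comes first, along the forming bond. C3-C2 goes from 2.63 Å in the reactant form to 2.08 Å at the saddle and to 1.52 Å in the product form. For C3-C2 in the transition structure the forecast came to 2.02 Å, 0.06 Å too short. Pd4-C3 passes from 2.08 Å in the reactant form to 2.13 Å in the transition structure. The forecast of 2.12 Å for Pd4-C3 at the saddle point was 0.01 Å too short. In the reactant form Pd4-C2 is 2.35 Å, at the transition state 2.32 Å, in the product form 2.75 Å. C1-C2 passes from 1.36 Å through 1.42 Å in the transition state to 1.54 Å. Pd4-C1 goes from 2.14 Å at the transition state to 2.09 Å in the product form. Pd4-P6 goes from 2.37 Å through 2.30 Å in the transition structure to 2.24 Å. OrbMol v2 approximates ωB97M-V/def2-TZVPD, and a small network trained at this level on similar steps corrected the electronic energies. Pd4-P5 comes to 2.30 Å in the transition state, against 2.27 Å in the reactant form and 2.36 Å in the product form. The scale is gas-phase electronic energy, from the first minimum. The forward step has a 4.3 kcal/mol barrier. One starting conformer underlies the barrier. The guess for the barrier, 15.0 kcal/mol, came out 10.7 kcal/mol too high. Counted from the start, the final form is 23.8 kcal/mol lower. That leaves 28.1 kcal/mol for the reverse step. On the end minus the start the forecaster offered -17.0 kcal/mol, which is 6.8 kcal/mol too high.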